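The ring of atoms in which the bonds change is read directly from the reaction as drawn: `N#CC[C:8](CC#N)=[S+:5][O-:2].FC(F)(F)[C:1]#[CH:6]>>N#CC[C:8]1(CC#N)[S:5][O:2][CH:6]=[C:1]1C(F)(F)F`.

The step drawn here, read from left to right, is a 1,3-dipolar cycloaddition of a sulfine (a thiocarbonyl oxide) to an alkyne.

Taking the partners in turn, the sulfine `N#CC[C:8](CC#N)=[S+:5][O-:2]` has its sulfur atom S5 joined to C8 by a double bond and to O2 by a single bond. The drawing places a formal positive charge on S5 and a formal negative charge on O2. C8 bears two identical cyanomethyl groups, so that a methylene carbon stands next to the reacting atom on each side and a cyano group stands one atom further out. S5 and O2 bear no substituents at all.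

The alkyne `[CH:6]#[C:1]C(F)(F)F` has C1 and C6 joined by a triple bond. C6 is the terminal carbon and bears one hydrogen, and C1 bears the trifluoromethyl group.

As drawn, the two partners are paired in one definite orientation. Two bonds form: C8-C1 joins the carbon end of the sulfine to the alkyne carbon with the trifluoromethyl group, and O2-C6 joins the oxygen end to the alkyne carbon with the hydrogen. C8-S5 drops to a single bond, and C1-C6 drops to a double bond. S5-O2 is drawn single on both sides of the arrow, and in the drawing no bond among these atoms breaks.

The product `N#CC[C:8]1(CC#N)[S:5][O:2][CH:6]=[C:1]1C(F)(F)F` is a single cyclic molecule with no formal charges. Its ring runs from C8 through S5, O2, C6 and C1 back to C8. C8 now has four single bonds, to the two cyanomethyl groups, to S5 and to C1. The trifluoromethyl group on C1 therefore stands directly beside the carbon with the two cyanomethyl groups, while the hydrogen on C6 stands next to O2. At the saddle point, the reacting atoms C8, S5, O2, C6 and C1 form a ring of five atoms.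

Energies are electronic, at B3LYP-D3(BJ)/def2-SVP in the gas phase, counted from the complex of the two partners; how far a bond has come means the share made of its change in Wiberg bond order between the path's two ends.

The barrier comes to 17.3 kcal/mol, the reaction energy to -63.0 kcal/mol.

The saddle point has C8-C1 at 2.35 Å (bond order 0.28) and O2-C6 at 2.05 Å (bond order 0.34).

On the mean the two forming bonds have come 29% of their way at the saddle point; the 405 steps of its class computed alike show a median of 30%, eight of ten between 28% and 31%: this step lies at the lower edge of that span.

Of these steps the half with a reaction energy of -57.5 kcal/mol or under has its saddle points at a median of 29%, the other half at 30%: in this class the two halves do not part clearly; this step is of the more downhill half.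

Three classes computed alike, in the order of their median reaction energies, each with that median and with the median of how far the bonds have come at its saddle points: this step's class, 405 steps: -57.5 kcal/mol, 30%; a 1,3-dipolar cycloaddition of a sulfine (a thiocarbonyl oxide) to an alkene, 299 steps: -30.6 kcal/mol, 37%; a 1,5-electrocyclisation of a vinyldiazo compound to a 3H-pyrazole, 58 steps: -2.4 kcal/mol, 41%. Oxidised sulfur needs a larger basis than def2-SVP. With the geometries unchanged, a better level, ωB97M-V/def2-TZVP, gives this step a barrier of 24.7 kcal/mol and a reaction energy of -54.2 kcal/mol. At ωB97M-V/def2-TZVP the median reaction energy for this step's class would be about -50 kcal/mol in place of -57.5 kcal/mol. At ωB97M-V/def2-TZVP the median reaction energy for the 1,3-dipolar cycloaddition of a sulfine to an alkene would be about -27 kcal/mol in place of -30.6 kcal/mol. At ωB97M-V/def2-TZVP the median reaction energy for the 1,5-electrocyclisation of a vinyldiazo compound to a 3H-pyrazole would be about -9 kcal/mol in place of -2.4 kcal/mol.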